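Let us start with what the drawing gives us: `c1ccc(O/[CH:5]=[CH:4]/[CH:8]=[CH2:2])cc1.FC(F)[CH:6]=[O:7]>>FC(F)[C@@H:6]1[CH2:2][CH:8]=[CH:4][C@H:5](Oc2ccccc2)[O:7]1`. On the left, C5 carries the phenoxy oxygen and C2 is a methylene end, with C4 and C8 between them. In the aldehyde, C6 bears the difluoromethyl group and a hydrogen, and O7 is the carbonyl oxygen.

The step drawn here, read from left to right, is a hetero-Diels-Alder reaction of a diene with a heterodienophile.

Two bonds form: C2-C6 joins the methylene end to the aldehyde carbon, and C5-O7 joins the phenoxy-bearing carbon to the carbonyl oxygen. C8-C4 rises to a double bond, while C2-C8, C4-C5 and C6-O7 each drop to a single bond. The product is a six-membered ring containing O7, with the phenoxy group on C5 and the difluoromethyl group on C6.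

We optimise the saddle point and the minima on both sides at B3LYP-D3(BJ)/def2-SVP, and every other level here is a single point on those structures. At the saddle point the reacting atoms form a ring of six atoms, and the arrangement is endo, with difluoromethyl as the reference group.

How high is the barrier, and what is the reaction energy? How far do those numbers differ when we keep the structures and change the level?

The setting, unless another is named: electronic energy, B3LYP-D3(BJ)/def2-SVP, the gas phase, with a barrier measured from the separated molecules. The calculation gives a barrier of 3.4 kcal/mol at B3LYP-D3(BJ)/def2-SVP in the gas phase, in electronic energy, above the separated molecules. Across the step as a whole we have a -38.9 kcal/mol reaction energy at B3LYP-D3(BJ)/def2-SVP in the gas phase, in electronic energy, between the separate, relaxed molecules of the two sides.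

Next we keep the structures and change the basis set alone, to B3LYP-D3(BJ)/def2-TZVP. This single point yields a barrier of 9.8 kcal/mol at B3LYP-D3(BJ)/def2-TZVP//B3LYP-D3(BJ)/def2-SVP in the gas phase, in electronic energy, above the separated molecules. Between the two sides it gives a -29.3 kcal/mol reaction energy at B3LYP-D3(BJ)/def2-TZVP//B3LYP-D3(BJ)/def2-SVP in the gas phase, in electronic energy, between the separate, relaxed molecules of the two sides. In electronic energy in the gas phase, the change from B3LYP-D3(BJ)/def2-SVP to B3LYP-D3(BJ)/def2-TZVP//B3LYP-D3(BJ)/def2-SVP raises the barrier, counted from the separated molecules, by 6.4 kcal/mol.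

Now we change functional and basis set at once, to M06-2X/6-311+G(d,p). On the same structures we find a barrier of 8.7 kcal/mol at M06-2X/6-311+G(d,p)//B3LYP-D3(BJ)/def2-SVP in the gas phase, in electronic energy, above the separated molecules. For the two sides of the step we have a -40.9 kcal/mol reaction energy at M06-2X/6-311+G(d,p)//B3LYP-D3(BJ)/def2-SVP in the gas phase, in electronic energy, between the separate, relaxed molecules of the two sides. In electronic energy in the gas phase, the change from B3LYP-D3(BJ)/def2-SVP to M06-2X/6-311+G(d,p)//B3LYP-D3(BJ)/def2-SVP raises the barrier, counted from the separated molecules, by 5.3 kcal/mol.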